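`CC(=O)O[C@@H:6]1[CH:2]=[C:3](C(F)(F)F)[O:4]1`

I begin with the groups. C6 is a ring carbon with one hydrogen and an acetoxy group on it, and it is bonded to O4 and C2. C3 bears the trifluoromethyl group, and it is bonded to O4 and doubly bonded to C2. C2 carries one hydrogen and sits between these two substituted carbons. The drawn ring has four atoms. Going round it, I meet C6, C2, C3 and O4. Now I write the step down: `CC(=O)O[C@@H:6]1[CH:2]=[C:3](C(F)(F)F)[O:4]1>>CC(=O)O/[CH:6]=[CH:2]/[C:3](C(F)(F)F)=[O:4]`.

As drawn, from left to right, this step is a four-electron ring opening of a 2H-oxete.

I compare the two sides, bond by bond. O4-C6 breaks. C3-C2 drops to a single bond. C2-C6 rises to a double bond. O4-C3 rises to a double bond. On the right, C6 keeps the acetoxy group and C3 keeps the trifluoromethyl group. Nothing joins from outside, and nothing leaves.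

That gives me my questions. How long is the breaking bond at the saddle point? How far have the neighbouring bonds moved by then? Does the charge shift on the two atoms that part? How high is the pass, and where does the step end?

I take the breaking bond. The optimised structures give O4-C6 measuring 1.48 Å at the reactant end of the path, then O4-C6 measuring 1.97 Å at the transition state.

Now I need a scale for the bonds. By bond order is meant the Wiberg bond order in the IAO basis, by charge the IAO charge, at B3LYP-D3(BJ)/def2-SVP. At the saddle point I read an O4-C6 bond order of 0.46 at the transition state and an O4-C3 bond order of 1.34. Beside them stand a C2-C6 bond order of 1.16 and a C3-C2 bond order of 1.52. O4-C6 has made 51% of its change in bond order. This is a central transition state. I also check the shape of the path: along the path the bonds change in one stage.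

Next, the two atoms that part. The calculation places a charge of -0.38 e on O4 at the reactant end of the path and a charge of -0.44 e on O4 at the transition state. For the other atom it places a charge of 0.29 e on C6 at the reactant end of the path and a charge of 0.27 e on C6 at the transition state.

That leaves the energies, and I fix their terms. Barriers are counted from the minimum at the reactant end of the path; unless something else is named they are given in electronic energy, in the gas phase, at ωB97M-V/def2-TZVP//B3LYP-D3(BJ)/def2-SVP. The pass comes out as a barrier of 17.4 kcal/mol in electronic energy above the minimum at the reactant end of the path at ωB97M-V/def2-TZVP//B3LYP-D3(BJ)/def2-SVP in the gas phase.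

I finish at the open chain. The step closes with a reaction energy in electronic energy between the minima at the two ends of the path at ωB97M-V/def2-TZVP//B3LYP-D3(BJ)/def2-SVP in the gas phase that comes to -25.1 kcal/mol.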